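Which bonds change in `CC[C:2]#[N+:1][CH2-:6].C/[CH:3]=[N:8]/C>>CC[C:2]1=[N:1][CH2:6][N:8](C)[C@@H:3]1C`, and what barrier does this step have? In `[CH2-:6][N+:1]#[C:2]CC` an ethyl group sits on C2, which is triply bonded to N1, the atom with the formal positive charge; N1 carries C6, a methylene end with the formal negative charge. In `C/[CH:3]=[N:8]/C` C3 bears a methyl group and a hydrogen, and N8 bears a methyl group. As drawn, from left to right, this step is a 1,3-dipolar cycloaddition of a nitrile ylide to an imine. Two bonds form: C2-C3 joins the ylide carbon to the imine carbon, and C6-N8 joins the methylene end to the imine nitrogen. C3-N8 drops to a single bond. New in the product is an uncharged five-membered ring of C2, C3, N8, C6 and N1, with a double bond between C2 and N1 and a stereocentre at C3. Barriers from the separated molecules, in electronic energy, in the gas phase, on geometries optimised at B3LYP-D3(BJ)/def2-SVP. -0.6 kcal/mol: by so much this step's barrier moves from M06-2X/def2-TZVP, 7.3 kcal/mol, to ωB97M-V/def2-TZVP, 6.7 kcal/mol. Of its class 31 steps are computed alike: for them that move has a median of -0.4 kcal/mol, and eight of ten lie between -0.6 kcal/mol and -0.1 kcal/mol: this step lies at the lower edge of that span. For a next step computed alike, put the ωB97M-V/def2-TZVP barrier at the M06-2X/def2-TZVP barrier plus the class's median, allowance 0.3 kcal/mol: the sum lay that near in eight of ten or more of the steps counted. Before anything is added, this step's two barriers stand 0.6 kcal/mol apart; with the median added the sum reads 6.9 kcal/mol and misses by 0.2 kcal/mol: within the allowance. The 31 steps counted include this step.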